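Two molecules stand at the start of both paths: `[CH:6]#[N+:2][S-:1]` and `C[C:4]1=[CH:8]CCC1=O`. One is a chain of three heavy atoms, C6, N2 and S1, with a positive formal charge on N2 and a negative formal charge on S1. The other is a five-membered ring ketone. Its ring double bond joins C4, which carries the methyl group and is bonded to the carbonyl carbon, to C8, which carries one hydrogen. The two ends of the chain, C6 and S1, can add across C4-C8 in two ways, and these two ways are the fork.

On path 1, C6-C4 forms and S1-C8 forms: `[CH:6]#[N+:2][S-:1].C[C:4]1=[CH:8]CCC1=O>>C[C@@:4]12C(=O)CC[C@@H:8]1[S:1][N:2]=[CH:6]2`. On path 2 the pairing is swapped, with C6-C8 and S1-C4 as the new bonds: `[CH:6]#[N+:2][S-:1].C[C:4]1=[CH:8]CCC1=O>>C[C@:4]12C(=O)CC[C@H:8]1[CH:6]=[N:2][S:1]2`. On either path, C4-C8 drops to a single bond, and C6-N2, drawn as a triple bond in the reactant, is drawn as a double bond in the product. The carbonyl group, the methyl group and the two ring methylene groups stay as drawn. Each product carries a new five-membered ring fused to the old one. The products differ in what is bonded to the methyl-bearing carbon: C6 on path 1 and S1 on path 2.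

Three things are open. How far apart are the reacting atoms at each transition state? How high is each barrier? And do the atoms carry different charges at the two saddle points?

Take path 1, which pairs C6 with C4 and S1 with C8. By bond order is meant the Wiberg bond order in the IAO basis, by charge the IAO charge, at B3LYP-D3(BJ)/def2-SVP. The optimised structure has C6-C4 at 2.21 Å and S1-C8 at 2.69 Å at the transition state of path 1.

Path 2 pairs the atoms the other way round, C6 with C8 and S1 with C4. Here the calculation finds C6-C8 at 2.18 Å and S1-C4 at 2.93 Å at the transition state of path 2.

What do the two products come to in energy? A word on the energies belongs here: the level is ωB97M-V/def2-TZVP//B3LYP-D3(BJ)/def2-SVP in the gas phase and the energies are given in electronic energy, unless something else is named; a barrier is counted from the separated molecules. For the two products, the reaction energy in electronic energy between the separate, relaxed molecules of the two sides at ωB97M-V/def2-TZVP//B3LYP-D3(BJ)/def2-SVP in the gas phase on path 1, -47.4 kcal/mol, and that on path 2, -47.4 kcal/mol, are about the same.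

How high is each barrier on the way to these products? From path 1 to path 2 the barrier in electronic energy above the separated molecules at ωB97M-V/def2-TZVP//B3LYP-D3(BJ)/def2-SVP in the gas phase goes up by 2.5 kcal/mol, from 7.5 kcal/mol to 10.0 kcal/mol. With both barriers in view, path 1 is favoured over path 2, of the paths computed.

What can be said of the two saddle points themselves? Their place on the way from reactants to products comes next: the transition state is early in both paths.

How do the two new bonds of path 1 stand against each other at that point? In the calculation, at the transition state of path 1, S1-C8 and C6-C4 are about equally far along.

Does the sulfur atom carry a different charge on the two paths? The charge on S1 at the transition state of path 1, 0.03 e, and that at the transition state of path 2, 0.04 e, are about the same.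

And the three carbon atoms that take part in the new bonds? Among them, the calculation has a charge of -0.03 e on C6 at the transition state of path 1, a charge of -0.06 e on C4 and a charge of -0.11 e on C8. Across the fork stand a charge of -0.05 e on C6 at the transition state of path 2, a charge of -0.02 e on C4 and a charge of -0.14 e on C8.

One comparison of the two barriers remains, from the method behind the optimised structures: the barrier in electronic energy above the separated molecules at B3LYP-D3(BJ)/def2-SVP in the gas phase on path 1, 3.4 kcal/mol, and that on path 2, 4.0 kcal/mol, are about the same.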